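`FC(F)/[CH:9]=[CH:5]/[CH:1]=[CH:8]/CCCC[CH:6]=[CH2:7]`

A: Two bonds have to be made, C8-C6 and C9-C7, in `FC(F)/[CH:9]=[CH:5]/[CH:1]=[CH:8]/CCCC[CH:6]=[CH2:7]>>FC(F)[C@H:9]1[CH2:7][C@H:6]2CCCC[C@H:8]2[CH:1]=[CH:5]1`. Nothing is broken outright: C5-C9, C8-C1 and C6-C7 each drop to a single bond, and C1-C5 rises to a double bond.

B: What links the two reacting parts, and what does the product look like?

A: Four methylene groups join C8 to C6, and the difluoromethyl group stands on C9. The product as drawn has two six-membered rings that share one bond. The new ring runs through C9, C7, C6, C8, C1 and C5. As drawn, from left to right, this step is an intramolecular Diels-Alder reaction.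

B: Where do the geometries come from?

A: The saddle point and the minima on both sides were optimised at B3LYP-D3(BJ)/def2-SVP, and the ring fusion at that saddle point is cis. Every other level is a single point on those geometries.

B: Then the questions are plain. How high is the barrier at the level of the geometries? How far does the number differ at the other levels? And what does each level give for the step as a whole?

A: Begin with the level of the geometries. What follows is electronic energy at B3LYP-D3(BJ)/def2-SVP in the gas phase wherever nothing else is named, with each barrier counted from the reactant at its lowest located minimum. For this step the calculation finds a barrier in electronic energy above the reactant at its lowest located minimum at B3LYP-D3(BJ)/def2-SVP in the gas phase that comes to 18.0 kcal/mol. The step as a whole comes with a -41.4 kcal/mol reaction energy in electronic energy between the separate, relaxed molecules of the two sides at B3LYP-D3(BJ)/def2-SVP in the gas phase.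

B: Now the same structures at a second level?

A: Those single points give a barrier in electronic energy above the reactant at its lowest located minimum at M06-2X/def2-TZVP//B3LYP-D3(BJ)/def2-SVP in the gas phase that comes to 24.1 kcal/mol. Set against B3LYP-D3(BJ)/def2-SVP, M06-2X/def2-TZVP//B3LYP-D3(BJ)/def2-SVP raises the barrier, counted from the reactant at its lowest located minimum, by 6.1 kcal/mol, both in electronic energy in the gas phase. For the step as a whole there is a -39.9 kcal/mol reaction energy in electronic energy between the separate, relaxed molecules of the two sides at M06-2X/def2-TZVP//B3LYP-D3(BJ)/def2-SVP in the gas phase.

B: And a third?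

A: Here the same structures yield a barrier in electronic energy above the reactant at its lowest located minimum at PBE0-D3(BJ)/def2-TZVP//B3LYP-D3(BJ)/def2-SVP in the gas phase that comes to 20.9 kcal/mol. Set against B3LYP-D3(BJ)/def2-SVP, PBE0-D3(BJ)/def2-TZVP//B3LYP-D3(BJ)/def2-SVP raises the barrier, counted from the reactant at its lowest located minimum, by 2.9 kcal/mol, both in electronic energy in the gas phase. The step as a whole then carries a -43.8 kcal/mol reaction energy in electronic energy between the separate, relaxed molecules of the two sides at PBE0-D3(BJ)/def2-TZVP//B3LYP-D3(BJ)/def2-SVP in the gas phase.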